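Two new bonds have to be made in `O=[C:7]=[C:8](Cl)Cl.CC(C)(C)[C:2]#[CH:3]>>CC(C)(C)[C:2]1=[CH:3][C:8](Cl)(Cl)[C:7]1=O`: C8-C3 and C7-C2. As drawn, from left to right, this step is a [2+2] cycloaddition of a ketene with an alkyne to a cyclobutenone. One molecule is dichloroketene: C7 is the central carbon of the cumulated chain, double-bonded to oxygen on one side and to C8 on the other, and C8 carries two chlorine atoms. The other is tert-butylacetylene, a terminal alkyne, with a triple bond between C2, which bears the tert-butyl group, and C3, which bears a hydrogen atom. C8-C3 joins the dichlorinated carbon of the ketene to the hydrogen-bearing end of the alkyne, and C7-C2 joins the central ketene carbon to the end with the tert-butyl group. C8-C7 drops to a single bond, and C2-C3 drops to a double bond. The product is a four-membered ring of C2, C3, C8 and C7, in which the carbonyl carbon C7 stands between the dichlorinated C8 and the tert-butyl-bearing C2, while C3 is the one ring atom with a hydrogen. A solvent model enters by single points alone, on the geometries optimised in the gas phase; the zero of every barrier is the separated molecules; barriers are told in electronic energy, at B3LYP-D3(BJ)/def2-SVP. For this step the calculation gives a barrier of 9.6 kcal/mol in the gas phase and of 6.6 kcal/mol in a conductor-like polarizable continuum model of acetonitrile; the shift with the change of medium is -3.0 kcal/mol. Across the 80 steps counted in this class, the median of the shifts is -1.7 kcal/mol, and -3.2 kcal/mol to -0.4 kcal/mol is the span of eight in ten; this step, itself counted, lies within that span. Turning to a further step of this class, the class's rule gives that step's barrier in the conductor-like model of acetonitrile as the one in the gas phase less 1.7 kcal/mol; the margin that goes with the estimate is 1.5 kcal/mol (so far does the span reach from its median); the margin is on the shift alone, not on how true the continuum model is; more than half of the median shift is margin here (1.5 kcal/mol of 1.7 kcal/mol): the direction carries to a further step, the size much less so. Worked through for this step, 9.6 kcal/mol less 1.7 kcal/mol equals 7.9 kcal/mol, while the conductor-like model of acetonitrile gives 6.6 kcal/mol, a distance of 1.3 kcal/mol, inside the margin; had nothing been taken off, 3.0 kcal/mol would lie between the two.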